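The bonds to be made and broken stand in the reaction as drawn, `C/[N:1]=[CH:2]/[CH:3]=[C:4](/c1ccccc1Cl)[O:5][C:7](C)=O>>C[N:1](/[CH:2]=[CH:3]\[C:4](c1ccccc1Cl)=[O:5])[C:7](C)=O`: N1-C7 forms and O5-C7 breaks.

Which group changes its partner? C7 is the carbonyl carbon of an acetyl group. On the left of the arrow it is joined to O5, on the right to N1, and on both sides it keeps its methyl group and its own carbonyl oxygen. So the acetyl group passes from oxygen to nitrogen. Nothing enters and nothing leaves, and the two structures are isomers.

What happens along the chain between the two ends? The chain runs N1, C2, C3, C4, O5, and every bond in it changes. N1-C2 drops to a single bond, C3-C4 drops to a single bond, C2-C3 rises to a double bond and C4-O5 rises to a double bond. The pattern of double and single bonds is shifted by one place along the chain.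

What does each end become? N1 starts as an imine nitrogen, carrying a methyl group and doubly bound to C2. It ends as an amide nitrogen with three single bonds, to the methyl group, to C2 and to C7. O5 starts as the ester oxygen between C4 and C7 and ends as a ketone oxygen on C4. The chlorophenyl ring stays on C4 throughout.

How are the ends placed as drawn? In the reactant, C2 and O5 stand on the same side of the C3-C4 double bond. In the product, N1 and C4 stand on the same side of the C2-C3 double bond.

How high is the saddle point that separates these two structures?

Energies are electronic, at B3LYP-D3(BJ)/def2-SVP; the barrier is counted from the minimum at the reactant end of the path; each number in a solvent rests on single points at the gas-phase geometries and is set against the gas phase; 0.5 kcal/mol or less counts as about the same.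

The calculation finds a barrier of 7.0 kcal/mol in the gas phase for this step.

The conductor-like model lowers the barrier by 2.1 kcal/mol in acetonitrile and lowers it by 1.1 kcal/mol in toluene.

SMD lowers the barrier by 2.1 kcal/mol in acetonitrile and lowers it by 1.2 kcal/mol in toluene.

The conductor-like model and SMD lie within 0.5 kcal/mol of each other in the barrier, for each solvent.

By charge is meant the IAO charge.

The labelled atoms are the methyl-bearing nitrogen N1, the chain carbons C2, C3 and C4, the oxygen O5 on C4, and the acetyl carbon C7; at them N1-C7 forms, O5-C7 breaks, C2-C3 and C4-O5 rise to double bonds, and N1-C2 and C3-C4 drop to single bonds.

At the transition state the labelled atoms bear about as much charge, signs aside, as at the reactant end of the path.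

Take 100 steps computed alike whose labelled atoms bear about as much charge, signs aside, at the transition state: acetonitrile in the conductor-like model lowers the barrier in 46 of them, leaves it about the same in 36 and raises it in 18; this step is among the 46 with the lower barrier; in SMD acetonitrile lowers this step's barrier.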